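Which bonds change in this step, and what does its barrier come to?

Start with what the drawing shows, the groups on and next to the reacting atoms: `C[CH2:9][OH:6].CCO[C@@H](C)[CH:3]=[O:4]>>C[CH:9]=[O:6].CCO[C@@H](C)[CH2:3][OH:4]`.

As drawn, from left to right, this step is an uncatalysed transfer of two hydrogens from an alcohol to a carbonyl group.

The alcohol is ethanol, `C[CH2:9][OH:6]`. Its C9 carries a methyl group, the hydroxyl oxygen O6, the hydrogen H9 and one further hydrogen, and H6 is bonded to O6. The carbonyl partner, `CCO[C@@H](C)[CH:3]=[O:4]`, is an aldehyde: C3 holds one hydrogen of its own and a double bond to O4. The carbon next to C3 is a stereocentre bearing an ethoxy group, a methyl group and a hydrogen.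

Now follow the two named hydrogens. H9 leaves C9 and passes to C3: H9-C9 breaks and H9-C3 forms. H6 leaves O6 and passes to O4: O6-H6 breaks and H6-O4 forms. C9-O6 rises to a double bond, and ethanol becomes acetaldehyde, `C[CH:9]=[O:6]`. C3-O4 drops to a single bond, and the aldehyde becomes the alcohol `CCO[C@@H](C)[CH2:3][OH:4]`, with the former H9 on C3 and the former H6 on O4.

The zero of every barrier is the separated molecules; the level is B3LYP-D3(BJ)/def2-SVP throughout, and the kind of energy is electronic; every structure stays as optimised in the gas phase; a solvent model changes the energy alone. In the gas phase this step's barrier is 16.9 kcal/mol; in a conductor-like polarizable continuum model of acetonitrile it is 18.8 kcal/mol: a change of +1.9 kcal/mol. Across the 249 steps counted in this class, eight of ten shifts lie from +1.7 kcal/mol to +3.0 kcal/mol, around a median of +2.4 kcal/mol; this step, itself counted, lies within that span. With a further step of the class in view, the barrier in the gas phase plus 2.4 kcal/mol serves as the estimate of the one in the conductor-like model of acetonitrile, the margin being 0.7 kcal/mol, the farthest that the span runs from its median; such a margin leaves the continuum model's own error aside. Carried out on this step, the rule gives 16.9 kcal/mol plus 2.4 kcal/mol, that is 19.3 kcal/mol; in the conductor-like model of acetonitrile the calculation finds 18.8 kcal/mol, a distance of 0.5 kcal/mol, inside the margin; had nothing been added, 1.9 kcal/mol would lie between the two. On the same geometries the more reliable ωB97M-V/def2-TZVP gives this step a gas-phase barrier of 25.5 kcal/mol.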